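As drawn, `Br[C:8]([CH:3]=[CH2:1])=[CH2:2].CC(=O)OC[CH:5]=[O:7]>>CC(=O)OC[C@H:5]1[CH2:1][CH:3]=[C:8](Br)[CH2:2][O:7]1` has a bromine on C8 of the diene and an acetoxymethyl group on the aldehyde carbon C5. The other member, `O=C[C:8]([CH:3]=[CH2:1])=[CH2:2].CC(=O)OC[CH:5]=[O:7]>>CC(=O)OC[C@H:5]1[CH2:1][CH:3]=[C:8](C=O)[CH2:2][O:7]1`, has a formyl group on C8, and the rest of the drawing stays the same. C8 gains no new bond of its own, but it stands next to C2, the carbon that bonds to O7. Two bonds form, C1-C5 and C2-O7, and a six-membered ring closes with O7 in it. C5-O7, C1-C3 and C2-C8 drop to single bonds, and C3-C8 rises to a double bond.

Someone planning this from the structures alone would ask what each group does to the diene. The forecaster reasoned that the aldehyde would be an electron-poor partner and that the reaction would go more readily the richer the diene was in electrons. The forecaster thought bromine would donate a lone pair into the positive charge building up around C8 (a mistake, since attack of C1 on C5 would put that charge on the allyl ends C3 and C2, not on the middle carbon that bears the bromine), and that it would leave the diene reasonably nucleophilic. A formyl group on C8 should pull electrons out of the diene and should destabilise that positive charge. The forecaster concluded that the bromo member would have the lower barrier, and it guessed a figure for the gap.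

Here the level is ωB97M-V/def2-TZVP//B3LYP-D3(BJ)/def2-SVP in the gas phase, energies are told in electronic energy and a barrier is measured from the separated molecules, save where something else is named. The members are compared by their exo transition states, and the endo ones are left out. The blind forecast that the bromo member would have the lower barrier does not hold: the barrier in electronic energy above the separated molecules at ωB97M-V/def2-TZVP//B3LYP-D3(BJ)/def2-SVP in the gas phase for the formyl member, 22.1 kcal/mol, is lower than that for the bromo member, 26.1 kcal/mol. As for the size of the gap, the blind forecast of 3.0 kcal/mol for the gap by which the bromo member would lie below the other, both barriers taken in electronic energy above the separated molecules at ωB97M-V/def2-TZVP//B3LYP-D3(BJ)/def2-SVP in the gas phase, came out 7.0 kcal/mol too large. Going from the bromo member to the formyl member, the barrier in electronic energy above the separated molecules at ωB97M-V/def2-TZVP//B3LYP-D3(BJ)/def2-SVP in the gas phase of the formyl member lies 4.0 kcal/mol below that of the bromo member.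

What does the swap on C8 look like at the transition states themselves? Each member has two forming bonds to check. The bond orders are of Wiberg's kind, in the IAO basis, at B3LYP-D3(BJ)/def2-SVP. The group stands on C8, beside C2. The bond to look at next is C2-O7. The two members are about the same in the mean share of their change in bond order that the two forming bonds have made and the share of its change in bond order that C2-O7 has made, all at the transition state. Looking at one member on its own, at the transition state of the formyl member, C2-O7 and C1-C5 are about equally far along.

Now the other end of the diene, where C1 meets the aldehyde carbon C5. The share of its change in bond order that C1-C5 has made at the transition state of the bromo member, 48%, is larger than that at the transition state of the formyl member, 40%. How evenly do the two new bonds change? The synchronicity at the transition state of the formyl member, 1.00, is larger than that at the transition state of the bromo member, 0.88. For the place along the path, the transition state is central in both members.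

Both reactions end in a six-membered ring with the group from C8 on its double bond: `CC(=O)OC[C@H]1CC=C(Br)CO1` for bromo and `CC(=O)OC[C@H]1CC=C(C=O)CO1` for formyl. For the whole step, the reaction energy in electronic energy between the separate, relaxed molecules of the two sides at ωB97M-V/def2-TZVP//B3LYP-D3(BJ)/def2-SVP in the gas phase for the formyl member, -32.3 kcal/mol, is lower than that for the bromo member, -28.9 kcal/mol. As a last look at the two barriers, the barrier in electronic energy above the separated molecules at B3LYP-D3(BJ)/def2-SVP in the gas phase for the formyl member, 16.3 kcal/mol, is lower than that for the bromo member, 19.0 kcal/mol.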